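In `N#CC[N:5]=[C:3]=[N:8]CC#N.[O:9]=[CH:2][OH:1]>>N#CC[NH:5]/[C:3](=[N:8]/CC#N)[O:9][CH:2]=[O:1]` two bonds have to form, N5-H1 and C3-O9, and one has to break, O1-H1. H1 passes from O1 to N5, and O9, the carbonyl oxygen of the acid, attaches to C3, the central carbon between N5 and N8. Around C2 the two carbon-oxygen bonds change roles as drawn: O9-C2 drops to a single bond and C2-O1 rises to a double bond. N5-C3 drops to a single bond in the same step. As drawn, from left to right, this step is an addition of a carboxylic acid to a carbodiimide over a ring of six, giving the O-acylisourea.

The saddle point and the minima on both sides were optimised at B3LYP-D3(BJ)/def2-SVP, and every other level here is a single point on those geometries. The structures leave two questions open. How high does this saddle point stand? And how far does that height differ from level to level? For the energies, what follows is electronic energy at B3LYP-D3(BJ)/def2-SVP in the gas phase, with each barrier counted from the separated molecules, wherever nothing else is named.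

Take the differences first, each one counted from the geometry's own level. With the functional kept and the basis set changed, from B3LYP-D3(BJ)/def2-SVP to B3LYP-D3(BJ)/def2-TZVP//B3LYP-D3(BJ)/def2-SVP the barrier, counted from the separated molecules, rises by 6.4 kcal/mol; both barriers are in electronic energy in the gas phase. With the basis set kept and the functional changed, from B3LYP-D3(BJ)/def2-SVP to PBE0-D3(BJ)/def2-SVP//B3LYP-D3(BJ)/def2-SVP the barrier, counted from the separated molecules, falls by 1.3 kcal/mol; both barriers are in electronic energy in the gas phase. With both changed, from B3LYP-D3(BJ)/def2-SVP to PBE0-D3(BJ)/def2-TZVP//B3LYP-D3(BJ)/def2-SVP the barrier, counted from the separated molecules, rises by 4.5 kcal/mol; both barriers are in electronic energy in the gas phase.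

Now the barriers themselves, in the same order of levels. The geometry's own level has a barrier that comes to 2.9 kcal/mol in electronic energy above the separated molecules at B3LYP-D3(BJ)/def2-SVP in the gas phase. With the basis set changed, the step has a barrier that comes to 9.3 kcal/mol in electronic energy above the separated molecules at B3LYP-D3(BJ)/def2-TZVP//B3LYP-D3(BJ)/def2-SVP in the gas phase.

And with the basis set kept and the functional changed, where does the saddle point stand? This saddle point carries a barrier that comes to 1.6 kcal/mol in electronic energy above the separated molecules at PBE0-D3(BJ)/def2-SVP//B3LYP-D3(BJ)/def2-SVP in the gas phase, and it carries a barrier that comes to 13.9 kcal/mol in electronic energy above the complex of the two partners at PBE0-D3(BJ)/def2-SVP//B3LYP-D3(BJ)/def2-SVP in the gas phase. Keep basis-set superposition in mind: with a double-zeta basis, partners that sit close use each other's basis functions, so the complex and the saddle point both come out a few kcal/mol too low relative to the separated molecules.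

And with both the functional and the basis set changed, where does the saddle point stand? Here the step has a barrier that comes to 7.4 kcal/mol in electronic energy above the separated molecules at PBE0-D3(BJ)/def2-TZVP//B3LYP-D3(BJ)/def2-SVP in the gas phase.

That leaves the two sides of the reaction. How far do the molecules of the product side lie from those of the reactant side? For the level of the geometry, the step shows a reaction energy of -23.7 kcal/mol in electronic energy between the separate, relaxed molecules of the two sides at B3LYP-D3(BJ)/def2-SVP in the gas phase. Next comes a reaction energy of -16.5 kcal/mol in electronic energy between the separate, relaxed molecules of the two sides at B3LYP-D3(BJ)/def2-TZVP//B3LYP-D3(BJ)/def2-SVP in the gas phase. Then comes a reaction energy of -27.3 kcal/mol in electronic energy between the separate, relaxed molecules of the two sides at PBE0-D3(BJ)/def2-SVP//B3LYP-D3(BJ)/def2-SVP in the gas phase, and the row closes with a reaction energy of -21.0 kcal/mol in electronic energy between the separate, relaxed molecules of the two sides at PBE0-D3(BJ)/def2-TZVP//B3LYP-D3(BJ)/def2-SVP in the gas phase.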